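One bond has to be made in `C[C:3](=[CH2:1])[CH-:5][N+:8](C#N)=[CH2:9]>>C[C:3]1=[CH:5][N:8](C#N)[CH2:9][CH2:1]1`: C9-C1, and no bond has to break. Around it the drawn bonds shift. C3-C1 drops to a single bond, C5-C3 rises to a double bond, and N8-C9 drops to a single bond.

The step drawn here, read from left to right, is a 1,5-electrocyclisation of a C-vinyl azomethine ylide.

What sits on the reacting chain? In the reactant, C1, C3, C5, N8 and C9 make an open chain of five atoms, and both of its ends are methylene carbons. A methyl group stands on C3, a cyano group stands on N8, and C5 carries one hydrogen. The formal negative charge is drawn on C5 and the formal positive charge on N8. The product `CC1=CN(C#N)CC1` is a five-membered ring with neither formal charge.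

How close have the two ends come at the top of the path? The calculation shows C9-C1 at 2.64 Å at the transition state, against C9-C1 at 1.55 Å at the product end of the path.

How far has each bond changed by then? Charges are IAO charges and bond orders are Wiberg bond orders in the IAO basis, at B3LYP-D3(BJ)/def2-SVP. The new bond has a bond order of 0.40 for C9-C1 at the transition state, and C9-C1 has covered 25% of the way to its product bond order. Along the chain, the optimised structure has a bond order of 1.43 for C5-C3, a bond order of 1.49 for C3-C1 and a bond order of 1.22 for N8-C9.

Does charge gather on either end of the new bond on the way up? One end starts as C9 with a charge of -0.32 e at the reactant end of the path and appears as C9 with a charge of -0.29 e at the transition state. The other starts as C1 with a charge of -0.34 e at the reactant end of the path and appears as C1 with a charge of -0.33 e at the transition state.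

Where between reactant and product does this point lie? Here the saddle point is early.

Does anything stop the chain on its way to the ring? The path has a single stage.

How high is the climb? Unless something else is named, barriers are counted from the minimum at the reactant end of the path and given in free energy (harmonic, 1 M), in the gas phase, at ωB97M-V/def2-TZVP//B3LYP-D3(BJ)/def2-SVP. In the calculation, the barrier in free energy (harmonic, 1 M) above the minimum at the reactant end of the path in the gas phase, always with the saddle point and the minima on both sides as optimised at B3LYP-D3(BJ)/def2-SVP, comes to 5.6 kcal/mol at B3LYP-D3(BJ)/def2-SVP, 4.8 kcal/mol at B3LYP-D3(BJ)/6-31G(d), 5.0 kcal/mol at PBE0-D3(BJ)/def2-SVP, 5.4 kcal/mol at ωB97X-D/6-311+G(d,p) and 5.3 kcal/mol at ωB97M-V/def2-TZVP.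

The drawing separates two formal charges in the reactant, and the ring has none. What does a surrounding medium do to the barrier? The barrier, counted from the reactant at its lowest located minimum, falls by 1.6 kcal/mol on the way from the gas phase into the SMD (solvation model based on density) continuum model of acetonitrile, at B3LYP-D3(BJ)/def2-SVP, in electronic energy. Beside that, the barrier, counted from the reactant at its lowest located minimum, moves by 0.9 kcal/mol on the way from the gas phase into a conductor-like polarizable continuum model of acetonitrile, at B3LYP-D3(BJ)/def2-SVP, in electronic energy: the two values count as about the same. For the other solvent, the barrier, counted from the reactant at its lowest located minimum, moves by 1.0 kcal/mol on the way from the gas phase into the SMD (solvation model based on density) continuum model of toluene, at B3LYP-D3(BJ)/def2-SVP, in electronic energy: the two values count as about the same.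

Where does the step end? The ring closes with a -59.6 kcal/mol reaction energy between the minima at the two ends of the path, in free energy (harmonic, 1 M) at ωB97M-V/def2-TZVP//B3LYP-D3(BJ)/def2-SVP in the gas phase.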